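Start with the groups on the reacting atoms, which you can read straight off the drawing: `[CH:9]#[N+:5][S-:1].O=C(OCc1ccccc1)[CH:3]=[CH2:4]>>O=C(OCc1ccccc1)[C@@H:3]1[S:1][N:5]=[CH:9][CH2:4]1`. As drawn, from left to right, this step is a 1,3-dipolar cycloaddition of a nitrile sulfide to an alkene.

What does the left-hand molecule offer you? It is a chain of three heavy atoms, C9, N5 and S1. C9 is a carbon with one hydrogen and a triple bond to N5. N5 stands in the middle and carries the formal positive charge. S1 stands at the other end, bonded to N5 alone, and carries the formal negative charge.

And the right-hand molecule? A double bond joins C3 and C4. C4 is a methylene end with two hydrogens. C3 carries one hydrogen and the ester group, whose carbonyl carbon is bonded directly to it. The ester oxygen carries the benzyl group, a methylene linked to a phenyl ring, some way from the reacting atoms.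

Which bonds change? Two bonds form between the molecules: C9-C4 joins the hydrogen-bearing carbon of the chain to the methylene end, and S1-C3 joins the sulfur to the carbon with the ester group. Within the molecules, C9-N5 drops to a double bond and C4-C3 drops to a single bond.

What is new in the product? You now have a ring of five atoms, closed through sulfur, nitrogen and three carbons, and the formal charges are gone. C3 bears the ester group, one hydrogen, S1 and C4, and it is a stereocentre as drawn. C4 is a ring methylene, and C9 keeps its hydrogen.

On geometries from B3LYP-D3(BJ)/def2-SVP throughout: electronic energies in the gas phase, with barriers from the complex of the two partners. A complex of the two molecules lies 8.4 kcal/mol below them at B3LYP-D3(BJ)/def2-SVP, and the saddle point 0.3 kcal/mol below them: counted from the separated molecules the barrier would be negative, so the barriers here count from the complex. The depth of the complex is no sharp number here: in a double-zeta basis close partners borrow each other's basis functions, and that lowers both the complex and the transition state by a few kcal/mol against the separated molecules. Between B3LYP-D3(BJ)/def2-SVP and B3LYP-D3(BJ)/def2-TZVP this step's barrier moves by +0.5 kcal/mol: from 8.1 kcal/mol to 8.6 kcal/mol. That move has a median of +0.7 kcal/mol in its class (667 steps computed alike) and runs from +0.1 kcal/mol to +1.1 kcal/mol in eight of ten: this step lies inside that span. Add the class's median to a barrier at B3LYP-D3(BJ)/def2-SVP: in eight of ten or more of these steps the sum lay within 0.6 kcal/mol of the barrier at B3LYP-D3(BJ)/def2-TZVP; on a next step of the class allow for as much. This step's own sum, 8.8 kcal/mol, misses its barrier at B3LYP-D3(BJ)/def2-TZVP by 0.2 kcal/mol: within the allowance; taken as it is, the barrier at B3LYP-D3(BJ)/def2-SVP misses that at B3LYP-D3(BJ)/def2-TZVP by 0.5 kcal/mol; this step is one of the 667 steps counted.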